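`O=C(C[C:7](CC(=O)C(F)(F)F)=[O+:4][O-:1])C(F)(F)F.C[OH:9]`

C7-O9 and O1-H9 have to form and O9-H9 has to break in `O=C(C[C:7](CC(=O)C(F)(F)F)=[O+:4][O-:1])C(F)(F)F.C[OH:9]>>C[O:9][C:7](CC(=O)C(F)(F)F)(CC(=O)C(F)(F)F)[O:4][OH:1]`. As drawn, from left to right, this step is an addition of the O-H bond of a single water or alcohol molecule across a carbonyl oxide, computed in the gas phase. Two molecules stand on the left. One of them, `O=C(C[C:7](CC(=O)C(F)(F)F)=[O+:4][O-:1])C(F)(F)F`, is the carbonyl oxide: C7 is double-bonded to O4, O4 bears a formal positive charge, and the terminal oxygen O1 bears a formal negative charge. The other, `C[OH:9]`, is methanol, whose oxygen O9 carries a methyl group and the hydrogen H9. One molecule stands on the right, `C[O:9][C:7](CC(=O)C(F)(F)F)(CC(=O)C(F)(F)F)[O:4][OH:1]`, and every atom of both reactants is found in it. Its drawing carries no formal charge. The new bond C7-O9 makes O9 a methoxy oxygen on C7. O9-H9 is lost, and H9 ends up on the terminal oxygen through the new bond O1-H9, which gives a hydroperoxide end. C7-O4 drops to a single bond, and both formal charges of the carbonyl oxide are gone. C7 is bonded to three atoms on the left and to four on the right, and in the product it carries two oxygen atoms, O9 and O4, each by a single bond. Each of the two arms on C7 is a methylene group joined to a ketone carbonyl that bears a trifluoromethyl group. The two arms are identical as drawn, so C7 of the product is a carbon with two like substituents. In this class two molecules become one; a single level serves throughout, B3LYP-D3(BJ)/def2-SVP in the gas phase, for geometries and harmonic frequencies too; both reaction energies are differences between the separate, relaxed molecules of the two sides, product side less reactant side; each species counts as an ideal gas at 1 atm, 298.15 K. The electronic reaction energy of this step, -47.5 kcal/mol, becomes -30.9 kcal/mol in free energy: the correction amounts to +16.6 kcal/mol. Two molecules end as one, so free motion has turned into vibration: the entropy term alone comes to +13.6 kcal/mol; zero-point energy and thermal enthalpy make up the other +3.0 kcal/mol of the correction. Across all classes, over 22,021 computed steps in which two molecules become one (none larger than 28 non-hydrogen atoms), around a median of +18.1 kcal/mol, four in five of the corrections lie from +16.1 kcal/mol to +19.7 kcal/mol; where no class is known, add 18.1 kcal/mol to the electronic reaction energy and keep a margin of 2.0 kcal/mol. That count is mostly of cycloadditions, though, and a whole class of any kind can lie outside its margin, often at about 15 kcal/mol. In this class by itself 95 steps are counted: a median correction of +15.4 kcal/mol, with four in five from +13.6 kcal/mol to +16.6 kcal/mol; the step told here stands at the upper end of that range. For a further step of the class: add 15.4 kcal/mol to its electronic reaction energy to obtain the one in free energy; margin 1.8 kcal/mol (how far that range reaches from its median); the margins told here describe the correction's spread, not the reaction energy's accuracy. On this step the coarser rule gives -29.4 kcal/mol against -30.9 kcal/mol computed: 1.5 kcal/mol apart, inside the coarser rule's margin of 2.0 kcal/mol. By the class's median, -47.5 kcal/mol plus 15.4 kcal/mol, the estimate for this step is -32.1 kcal/mol: a gap of 1.2 kcal/mol to the computed -30.9 kcal/mol, inside the class's margin of 1.8 kcal/mol; the nearer estimate is the class's.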